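In `CN(C)C(=O)[C:4]1=[CH:3][C@@H:6]2[C:5](C(F)(F)F)=[CH:2][C@H:7]1[C:9](=O)[O:11]2>>O=[C:9]=[O:11].CN(C)C(=O)[c:4]1[cH:7][cH:2][c:5](C(F)(F)F)[cH:6][cH:3]1` two bonds break, C7-C9 and C6-O11, and no bond forms between atoms that were unconnected in the reactant. Every other change among the labelled atoms is a change of bond type along a connection already present. The reactant, `CN(C)C(=O)[C:4]1=[CH:3][C@H:6]2[O:11][C:9](=O)[C@@H:7]1[CH:2]=[C:5]2C(F)(F)F`, is bicyclic. Its six-membered carbon ring runs through C4, C3, C6, C5, C2 and C7 and carries two drawn double bonds, C4-C3 and C2-C5. C6 and C7 are the bridgeheads, and a two-atom bridge spans them: C7 is joined to the carbonyl carbon C9, C9 to the ring oxygen O11, and O11 to C6. This bridge is a cyclic ester. The products are `O=C=O`, carbon dioxide, and `CN(C)C(=O)c1ccc(C(F)(F)F)cc1`, a benzene ring that carries a dimethylamide group and a trifluoromethyl group.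

The step drawn here, read from left to right, is a retro-Diels-Alder loss of carbon dioxide from the bicyclic adduct of a 2-pyrone and an alkyne.

The two carbons that give up a bond to the bridge, C7 and C6, each bear one hydrogen and no other substituent. C7 is bonded to C2 and to C4, and C4 carries the dimethylamide group through its carbonyl carbon. C6 is bonded to C3 and to C5, and C5 carries the trifluoromethyl group. C2 and C3 each bear one hydrogen. Each substituted alkene carbon therefore stands next to a different bridgehead, and in the product C4 and C5 lie para to each other on the benzene ring.

With C7-C9 and C6-O11 broken, C9 holds its carbonyl oxygen and O11, and O11-C9 rises to a double bond in carbon dioxide. In the carbon ring, C7-C2, C7-C4, C5-C6 and C6-C3 are drawn single in the reactant and gain double-bond character in the benzene ring. C2-C5 and C4-C3, the drawn double bonds of the reactant, become bonds of that same benzene ring. The six ring carbons stay connected in the same sequence, and both substituents stay on their carbons. The question for this path is how far C7-C9 and C6-O11 have come at its saddle point.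

A bond's progress is the share made of its change in Wiberg bond order from end to end of the path; the energies, electronic, in the gas phase, at B3LYP-D3(BJ)/def2-SVP, count from the minimum at the reactant end of the path. 15.8 kcal/mol is the barrier, -54.0 kcal/mol the reaction energy. At the saddle point C7-C9 measures 1.79 Å (bond order 0.60) and C6-O11 measures 1.89 Å (bond order 0.47). There the two breaking bonds have come 41% of their way on the mean; in its class, 372 steps computed alike, the median is 39% and eight of ten lie between 36% and 41%: this step lies at the upper edge of that span, within a point of its end. Up to a reaction energy of -53.4 kcal/mol, their median, these steps make up the more downhill half, with saddle points at a median of 39%; the other half at 39%: within a point of each other: in this class the two halves do not part; this step is of the more downhill half. Three classes, computed alike and ordered by their median reaction energies, each with that median and, behind it, the median of how far the bonds have come at its saddle points: this step's class, 372 steps: -53.4 kcal/mol, 39%; a transfer of two hydrogens from an amine borane to a carbonyl group, 235 steps: -17.5 kcal/mol, 38%; a Chugaev elimination, 110 steps: +5.0 kcal/mol, 46%. In 0 of every 100 steps of this step's class the bond that stands in C7-C9's place is further along at the saddle point than the one in C6-O11's, in 83 the other way round; in 17 the two are level or no call can be made; in this step C6-O11 is the further along. On a next step of this step's class allow for 3 points to either side of the class's median: eight of ten or more of its steps lie within that.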